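`[H]/N=[CH:6]\[C:7](N)(N)[CH:1]=O`

Two bonds have to break in this fragmentation, C6-H6 and C7-C1, and one has to form, C1-H6. The reactant `[H]/N=[CH:6]\[C:7](N)(N)[CH:1]=O` carries on its central carbon C7 two amino groups, a formyl group whose carbon is C1, and an aldimine group whose carbon is C6. H6 is the hydrogen on C6. The products are `N=[C:6]=[C:7](N)N` and formaldehyde, `O=[CH2:1]`. In the drawn structures the hydrogen leaves C6 and arrives at C1, the formyl carbon departs from C7, and C7-C6 rises to a double bond. The whole change reads `[H]/N=[CH:6]\[C:7](N)(N)[CH:1]=O>>N=[C:6]=[C:7](N)N.O=[CH2:1]`.

C1 and C6 are both attached to C7, so the hydrogen passes between two carbons that share a neighbour. The reacting atoms C1, H6, C6 and C7 form a ring of four atoms at the transition state.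

Three questions are open, and the drawn structures settle none of them. Where on the path does the transition state lie? Does the transfer of the hydrogen go along with the departure of the formyl carbon, or do these events come one after the other? And how high is the barrier?

Two conventions are needed for what comes next. On the bonding side, by bond order is meant the Wiberg bond order in the IAO basis, by charge the IAO charge. On the energy side, what follows is electronic energy at B3LYP-D3(BJ)/def2-SVP in the gas phase wherever nothing else is named, with each barrier counted from the minimum at the reactant end of the path.

The path is followed from the reactant end, and the thing to look at is the position of H6 between its two carbons, set beside the link from C7 to the formyl carbon. In the calculation, at 4% of the stretch of the path in which the bonds change the electronic energy at B3LYP-D3(BJ)/def2-SVP in the gas phase is 31.4 kcal/mol above the minimum at the reactant end of the path, with C1-H6 at 1.86 Å (bond order 0.05), C6-H6 at 1.12 Å (0.85), C7-C1 at 1.60 Å (0.86).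

The next place of interest is the region around the top of the profile. Its location is given directly: the transition state comes at 43% of the stretch of the path in which the bonds change. Beyond the top, the same three bonds are read again, with attention to where the hydrogen now sits and to what remains of the carbon-carbon link. The computed path shows that at 51% of the stretch of the path in which the bonds change the electronic energy at B3LYP-D3(BJ)/def2-SVP in the gas phase is 73.7 kcal/mol above the minimum at the reactant end of the path, with C1-H6 at 1.17 Å (bond order 0.78), C6-H6 at 1.92 Å (0.08), C7-C1 at 1.72 Å (0.63).

The question of sequence has an answer for the carbon-carbon bond against each of the two bonds to hydrogen. For the new bond, along the path C7-C1 lags behind C1-H6. For the bond that the hydrogen leaves, along the path C7-C1 lags behind C6-H6. Nothing is claimed in this discussion about the two bonds to hydrogen relative to one another.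

There remains the height of the climb. The path's own profile yields a 75.7 kcal/mol barrier in electronic energy above the minimum at the reactant end of the path at B3LYP-D3(BJ)/def2-SVP in the gas phase. A single-point evaluation on the same geometries returns an 80.3 kcal/mol barrier in electronic energy above the minimum at the reactant end of the path at ωB97M-V/def2-TZVP//B3LYP-D3(BJ)/def2-SVP in the gas phase.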